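Read the groups off the drawn reaction, `C/[CH:5]=[CH:9]\C[C@H:7](C)[C:4](=O)O>>C[C@H:5]([C:4](=O)O)[C@H:9]1C[C@@H:7]1C`. On the left, C7 bears a methyl group and the carboxyl group, whose carbon is C4. A methylene links C7 to C9, C9 is doubly bonded to C5, and C5 bears a methyl group. On the right, the carboxyl group sits on C5, beside that methyl group. C7-C4 breaks, C4-C5 forms and C7-C9 forms, while C9-C5 drops to a single bond. The drawn product carries a three-membered carbon ring.

From these structures the forecaster reasoned that one carbon-carbon bond would be traded for another with no polarization to assist. It expected C7-C4 to stretch at the outset, giving a homoallylic fragment and a carboxyl-bearing fragment. Only then should C4 swing over to C5 and C7 pivot toward C9. The forecaster concluded that the transition state would come late, after most of the breaking. The path should run in two stages: cleavage, then recombination with ring closure. The forecaster argued that the barrier would pay for a carbon-carbon bond nearly lost before anything came back.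

The path itself needs two conventions. Unless something else is named, an energy here is an electronic energy at B3LYP-D3(BJ)/def2-SVP in the gas phase, and a barrier is counted from the minimum at the reactant end of the path. The bond orders are of Wiberg's kind, in the IAO basis.

Take C7-C4, with C7-C9 and C4-C5 beside it: at 4% of the stretch of the path in which the bonds change the electronic energy at B3LYP-D3(BJ)/def2-SVP in the gas phase is 40.9 kcal/mol above the minimum at the reactant end of the path, with C7-C9 at 2.20 Å (bond order 0.02), C4-C5 at 2.24 Å (0.10), C7-C4 at 1.60 Å (0.90).

Where does the transition state lie? The transition state lies at 49% of the stretch of the path in which the bonds change. The blind forecast that the transition state would be late does not hold: the three forming and breaking bonds have made 46% of their change in bond order at the transition state, on average: by that measure (under 40% early, over 60% late) it is central; where it lies on the way, in per cent of the stretch, is another measure. Bond by bond, at the transition state, C4-C5 is further along than C7-C4, and at the transition state, C7-C9 is less advanced than C4-C5.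

How high is that saddle point? The calculation puts it at a barrier of 89.1 kcal/mol in electronic energy above the minimum at the reactant end of the path at ωB97M-V/def2-TZVP//B3LYP-D3(BJ)/def2-SVP in the gas phase. The path itself shows a barrier of 91.9 kcal/mol in electronic energy above the minimum at the reactant end of the path at B3LYP-D3(BJ)/def2-SVP in the gas phase. The blind forecast of 57.0 kcal/mol for the barrier in electronic energy above the minimum at the reactant end of the path at B3LYP-D3(BJ)/def2-SVP in the gas phase came out 34.9 kcal/mol too low.

Do the bonds change together or one after the other? The blind forecast that the path would run in two stages does not hold: along the path the bonds change in one stage. On the sequence, the forecast that C7-C4 would change before C7-C9 along the path has the numbers leaning its way: they put C7-C4 ahead, though not by enough on every measure for a firm call. The midpoints of the three bonds come next. C4-C5 is half changed at 40% of the stretch of the path in which the bonds change, and C7-C4 is half changed at 53% of that stretch. The forecast that C7-C4 would change before C4-C5 therefore does not hold. For the remaining bond, C7-C9 is half changed at 59% of that stretch.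

What is left of the path? Look once more at C7-C4, C7-C9 and C4-C5: at 98% of the stretch of the path in which the bonds change the electronic energy at B3LYP-D3(BJ)/def2-SVP in the gas phase is 44.7 kcal/mol above the minimum at the reactant end of the path, with C7-C9 at 1.61 Å (bond order 0.86), C4-C5 at 1.51 Å (0.94), C7-C4 at 2.33 Å (0.06).

The point at 98% of that stretch is not the path's end: its energy stands 37.0 kcal/mol above the minimum at the product end of the path. The calculation gives a 7.7 kcal/mol reaction energy in electronic energy between the minima at the two ends of the path at B3LYP-D3(BJ)/def2-SVP in the gas phase.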